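`COC(=O)CC[N:9](C)C.C[CH2:8][Br:4]`

Trust nothing here until the atoms have been read. N9 in `COC(=O)CC[N:9](C)C` carries two methyl groups and a chain of two methylene units that ends in the ester group. C8 in `C[CH2:8][Br:4]` carries a methyl group and Br4. The step as drawn is `COC(=O)CC[N:9](C)C.C[CH2:8][Br:4]>>COC(=O)CC[N+:9](C)(C)[CH2:8]C.[Br-:4]`. The step drawn here, read from left to right, is a Menshutkin reaction (an amine with an alkyl halide). N9-C8 forms and C8-Br4 breaks. On the right, N9 bears four carbon groups and a positive formal charge, and Br4 stands alone as an anion.

What should such a pair do? The forecaster pictured N9 attacking C8 from the side opposite Br4. It reasoned that a substitution at a saturated carbon would pass through a single transition state with no intermediate, so the path should run in one stage. The forecaster expected the new bond to form and the old one to break together, with neither change leading the other. It judged that charge separation along the path would place the transition state in a central position. The forecaster reasoned that the ester group would lower the nucleophilicity of N9 only slightly and that bromide would be a good leaving group. The forecaster expected a polar medium to hold the barrier down and then guessed one firm value for it.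

Now for the calculation: unless something else is named, an energy here is an electronic energy at B3LYP-D3(BJ)/ma-def2-SVP (with p functions on hydrogen) in a conductor-like polarizable continuum model of acetonitrile, and a barrier is counted from the complex of the two partners; the geometries were optimised in that medium too. Charges are IAO charges and bond orders are Wiberg bond orders in the IAO basis.

How long are N9-C8 and C8-Br4 near the start of the stretch? 3% into the stretch of the path in which the bonds change, the electronic energy at B3LYP-D3(BJ)/ma-def2-SVP (with p functions on hydrogen) in a conductor-like polarizable continuum model of acetonitrile stands at 3.1 kcal/mol above the complex of the two partners; N9-C8 is 2.69 Å long (bond order 0.05), C8-Br4 is 2.12 Å long (0.86).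

Where on the stretch does the transition state lie? The transition state comes at 39% of the stretch of the path in which the bonds change. What do N9-C8 and C8-Br4 measure at that spot? 39% into the stretch of the path in which the bonds change, the electronic energy at B3LYP-D3(BJ)/ma-def2-SVP (with p functions on hydrogen) in a conductor-like polarizable continuum model of acetonitrile stands at 8.9 kcal/mol above the complex of the two partners; N9-C8 is 2.33 Å long (bond order 0.27), C8-Br4 is 2.45 Å long (0.51). The blind forecast that the transition state would be central does not hold: judged by how far the bond changes have come at the transition state, 38% on average (under 40% early, over 60% late), the transition state is early; the per cent of the stretch says where it lies on the way, which is another measure.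

How high is that pass? The calculation returns a barrier in electronic energy above the complex of the two partners at ωB97M-V/def2-TZVP//B3LYP-D3(BJ)/ma-def2-SVP (with p functions on hydrogen) in a conductor-like polarizable continuum model of acetonitrile that comes to 13.8 kcal/mol. The path itself has a barrier in electronic energy above the complex of the two partners at B3LYP-D3(BJ)/ma-def2-SVP (with p functions on hydrogen) in a conductor-like polarizable continuum model of acetonitrile that comes to 8.9 kcal/mol. The blind forecast of 22.0 kcal/mol for the barrier in electronic energy above the complex of the two partners at B3LYP-D3(BJ)/ma-def2-SVP (with p functions on hydrogen) in a conductor-like polarizable continuum model of acetonitrile lies 13.1 kcal/mol over the calculated value.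

Where along the stretch does N9-C8 reach its midpoint? N9-C8 reaches half of its change at 57% of the stretch of the path in which the bonds change. And C8-Br4? C8-Br4 reaches half of its change at 42% of that stretch. On the sequence, the blind forecast that the two bonds would change together along the path has the numbers leaning against it: they put the breaking of C8-Br4 ahead of the forming of N9-C8, though not by enough on every measure for a firm call. As for the shape of the path, the forecast that the path would run in one stage holds: along the path the bonds change in one stage.

Near the close of the stretch, what remains of C8-Br4? 99% into the stretch of the path in which the bonds change, the electronic energy at B3LYP-D3(BJ)/ma-def2-SVP (with p functions on hydrogen) in a conductor-like polarizable continuum model of acetonitrile stands at 14.3 kcal/mol below the complex of the two partners; N9-C8 is 1.66 Å long (bond order 0.84), C8-Br4 is 2.99 Å long (0.04). At 99% of that stretch the path is not yet at its end: the energy there lies 13.7 kcal/mol above the minimum at the product end of the path. The step comes out with a reaction energy of -28.0 kcal/mol in electronic energy between the minima at the two ends of the path at B3LYP-D3(BJ)/ma-def2-SVP (with p functions on hydrogen) in a conductor-like polarizable continuum model of acetonitrile.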